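The bonds to be made and broken in `C[C:9]([CH3:4])=[CH:8][C-:1](C)[N+:3]#[C:2]c1ccc(C#N)cc1>>C[C:9](=[CH2:4])/[CH:8]=[C:1](C)\[N:3]=[CH:2]\c1ccc(C#N)cc1` are H4-C2, which forms, and H4-C4, which breaks. H4 starts on C4, a methyl carbon attached to C9, and ends on C2, the carbon that carries the benzene ring with its cyano group. C9, C8, C1 and N3 stand between those two carbons, so the hydrogen passes from one end of a chain of atoms to the other.

What else has to change in the drawing? C4-C9 rises to a double bond, C8-C1 rises to a double bond, C9-C8 drops to a single bond, and C2-N3 drops from a triple to a double bond. The reactant carries a formal minus charge on C1 and a formal plus charge on N3, and the product as drawn carries no formal charge.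

As drawn, from left to right, this step is a [1,6] shift of hydrogen from a methyl group, cis to the dipole on the far carbon of the vinyl group, to the nitrile carbon of a C-vinyl nitrile ylide, giving a 2-azatriene.

How high is the saddle point between these two structures? Two things are open here: where the count starts, and which level of theory supplies the energies. Both have to be named before any figure means anything. Unless something else is named, an energy here is an electronic energy at ωB97M-V/def2-TZVP on geometries from B3LYP-D3(BJ)/def2-SVP in the gas phase and a barrier is counted from the reactant at its lowest located minimum. On that footing, the calculation finds for the step a barrier that comes to 12.6 kcal/mol in electronic energy above the reactant at its lowest located minimum at ωB97M-V/def2-TZVP//B3LYP-D3(BJ)/def2-SVP in the gas phase.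

From where is the count taken? The figure just given starts at the reactant in its lowest minimum. The path leading away from the saddle point ends in a minimum on the reactant side, and that minimum is a starting point of its own. Counted from there, the same saddle point has a barrier that comes to 13.7 kcal/mol in electronic energy above the minimum at the reactant end of the path at ωB97M-V/def2-TZVP//B3LYP-D3(BJ)/def2-SVP in the gas phase.

How does the figure move when the level of theory is exchanged and the structures stay as they are? With the saddle point and the minima on both sides kept as optimised at B3LYP-D3(BJ)/def2-SVP, the barrier in electronic energy above the reactant at its lowest located minimum in the gas phase comes to 10.1 kcal/mol at B3LYP-D3(BJ)/def2-SVP, 10.2 kcal/mol at B3LYP-D3(BJ)/6-31G(d), 11.1 kcal/mol at ωB97X-D/def2-SVP and 12.6 kcal/mol at ωB97M-V/def2-TZVP.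

Two of these can be held against the level that supplied the geometries. Set against B3LYP-D3(BJ)/def2-SVP, B3LYP-D3(BJ)/6-31G(d)//B3LYP-D3(BJ)/def2-SVP moves the barrier, counted from the reactant at its lowest located minimum, by 0.1 kcal/mol: the two values count as about the same; both barriers are in electronic energy in the gas phase. The same reference serves for the next comparison. Set against B3LYP-D3(BJ)/def2-SVP, ωB97X-D/def2-SVP//B3LYP-D3(BJ)/def2-SVP moves the barrier, counted from the reactant at its lowest located minimum, by 1.0 kcal/mol: the two values count as about the same; both barriers are in electronic energy in the gas phase.

Where does the step lead? In the product `[CH2:4]=[C:9](C)/[CH:8]=[C:1](C)\[N:3]=[CH:2]\c1ccc(C#N)cc1`, C4 is a methylene end and the former H4 is bonded to C2, next to N3. What energy separates the two ends of the path?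

The step has a reaction energy that comes to -24.8 kcal/mol in electronic energy between the minima at the two ends of the path at ωB97M-V/def2-TZVP//B3LYP-D3(BJ)/def2-SVP in the gas phase.

A second evaluation yields a reaction energy that comes to -19.5 kcal/mol in electronic energy between the minima at the two ends of the path at B3LYP-D3(BJ)/def2-SVP in the gas phase.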